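The question is which bonds change in `COC(=O)O[C:2]1=[CH:8][CH:3]=[CH:4][C@:6]1(C)[C:9](=O)OC>>COC(=O)O[C:2]1=[C:6](C)[C@@H:4]([C:9](=O)OC)[CH:3]=[CH:8]1` and how high the barrier to this step is.

C6 is the one ring carbon with four carbon neighbours: it carries a methyl group and the ester carbon C9, and it is joined to C2 and C4 in the ring. C9 bears a carbonyl oxygen and a methoxy group. Next to C6 on one side stands C2, which carries the methoxycarbonyloxy group through an oxygen atom and has its double bond to C8. Next to C6 on the other side stands C4, which carries one hydrogen and has its double bond to C3. The reactant is thus a cyclopentadiene, a five-membered carbon ring with two double bonds joined by a single bond.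

Now the product. There C9 stands on C4, C4 still has its hydrogen, C6 still has its methyl group, and the methoxycarbonyloxy group is still on C2. So the ester group has moved one ring position along, from C6 to C4, and the ring keeps its five atoms.

The connectivity gives the bond changes. C9-C4 forms and C9-C6 breaks. C4 now has a new carbon neighbour beside its hydrogen, so C4-C3 drops to a single bond. C6 now has three neighbours, so C6-C2 rises to a double bond. C2 carries one double bond only, so C8-C2 drops to a single bond. That leaves C3 and C8 each short of a bond, so C3-C8 rises to a double bond. The ring again has two double bonds, each one position round from where it stood.

How high is the barrier to this shift?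

Energies are electronic, at B3LYP-D3(BJ)/def2-SVP; the barrier is counted from the minimum at the reactant end of the path; each number in a solvent rests on single points at the gas-phase geometries and is set against the gas phase; 0.5 kcal/mol or less counts as about the same.

The shift of the ester group from C6 to C4 comes out with a barrier of 28.6 kcal/mol in the gas phase.

For acetonitrile, the conductor-like model lowers the barrier by 0.5 kcal/mol; SMD lowers it by 0.4 kcal/mol: both count as about the same as in the gas phase.

For toluene, the conductor-like model lowers the barrier by 0.3 kcal/mol; SMD lowers it by 0.3 kcal/mol: both count as about the same as in the gas phase.

Acetonitrile and toluene leave the barrier about where the other does, 0.2 kcal/mol apart, both in the conductor-like model.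

The charges are IAO charges.

The labelled atoms are C2, C3, C4, C6 and C8, the five ring carbons as drawn, and the ester carbon C9: C9-C4 forms, C9-C6 breaks, C6-C2 and C3-C8 rise to double bonds, and C4-C3 and C8-C2 drop to single bonds.

Signs aside, the labelled atoms bear about as much charge at the transition state as at the reactant end of the path.

Take 100 steps computed alike whose labelled atoms bear about as much charge, signs aside, at the transition state: acetonitrile in the conductor-like model lowers the barrier in 46 of them, leaves it about the same in 36 and raises it in 18; this step is among the 36 with about the same barrier; in SMD acetonitrile leaves this step's barrier about the same.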